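`[N-:5]=[N+:7]=[O:3].CC(C)(C)[CH:8]=[CH2:6]>>CC(C)(C)[C@H:8]1[N:5]=[N:7][O:3][CH2:6]1`

`[N-:5]=[N+:7]=[O:3].C[Si](C)(C)O[CH:8]=[CH2:6]>>C[Si](C)(C)O[C@@H:8]1[N:5]=[N:7][O:3][CH2:6]1`

One class holds both reactions shown: taken from left to right as drawn, either one is a 1,3-dipolar cycloaddition of nitrous oxide to an alkene.

In both reactions the left-hand side holds two molecules, nitrous oxide and an alkene, and the right-hand side holds one. Nitrous oxide is the open chain N5, N7, O3, with N7 doubly bonded to each end, a formal positive charge on N7 and a formal negative charge on N5. The alkene has its double bond between C6, a methylene end, and C8, which bears one hydrogen and the group. The right-hand side is an uncharged ring of five atoms, running C8, N5, N7, O3, C6 and back to C8. Two bonds are new there: O3-C6 joins the oxygen end of the chain to the methylene end, and N5-C8 joins the nitrogen end to the other alkene carbon. O3-N7 drops to a single bond, and C6-C8 drops to a single bond. No pair of atoms bonded on the left-hand side is parted on the right-hand side. The one changed group stands on C8: a tert-butyl group, attached through its central carbon, in the tert-butyl member, and a trimethylsiloxy group, attached through its oxygen atom, in the trimethylsiloxy member. On each side this group sits directly on C8, an atom whose bonds change: on the left-hand side an alkene carbon, on the right-hand side the ring carbon bonded to N5 and C6.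

Which member has the lower, that is the more negative, reaction energy is said only for differences above 1.0 kcal/mol; only the kind of energy changes; level and medium stay B3LYP-D3(BJ)/def2-SVP and the gas phase; for both members the reaction energy is taken between the separate, relaxed molecules of the two sides, right-hand side less left-hand side; structures are not part of the comparison: reactants and products are those of B3LYP-D3(BJ)/def2-SVP, and so are the harmonic frequencies; the conditions behind a free energy are an ideal gas at 1 atm for each molecule, and 298.15 K; where two molecules become one, the free motion of two is traded for vibration in one, and the entropy so lost puts the reaction energy in free energy above the electronic one. The reaction energies in electronic energy are -9.3 kcal/mol (the tert-butyl member) and -6.9 kcal/mol (the trimethylsiloxy member): the tert-butyl member is lower in reaction energy by 2.4 kcal/mol. The tert-butyl member's reaction energy in free energy amounts to 5.1 kcal/mol, the trimethylsiloxy member's to 7.6 kcal/mol; the two differ by 2.5 kcal/mol, with the tert-butyl member the lower. The difference, the trimethylsiloxy member's reaction energy less the tert-butyl member's, is what a formal exchange would cost or give: the trimethylsiloxy member's reaction forwards together with the tert-butyl member's backwards. Between electronic energy and free energy the shifts in reaction energy are +14.4 kcal/mol for the tert-butyl member, +14.5 kcal/mol for the trimethylsiloxy member; the difference reads +2.4 kcal/mol in electronic energy and +2.5 kcal/mol in free energy and so changes by 0.1 kcal/mol. In this class, where 242 pairs of 211 reactions are counted, the median sizes are 14.5 kcal/mol for the shift of a reaction energy and 0.4 kcal/mol for the change of a difference; in eight pairs out of ten the change stays at 0.9 kcal/mol or less; 177 pairs can be ranked in electronic energy, and in free energy the ranking is unchanged in 162, reversed in none and lost, as too close, in 15; the pairs counted for the class include this pair. In the case of one more pair from this class, take the difference as it stands in electronic energy and use that value in free energy: eight pairs out of ten stay within 0.9 kcal/mol; the lower member stays the lower in 162 of 177 pairs that can be ranked; one reaction energy alone shifts by 14.5 kcal/mol in the median, at least double the 0.4 kcal/mol of a difference; the 0.9 kcal/mol reflects how the differences scatter, not how accurate the harmonic treatment is. In this pair the difference changes by 0.1 kcal/mol, within the rule's 0.9 kcal/mol; and the tert-butyl member keeps the lower reaction energy from electronic energy to free energy.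

How often such an estimate holds was counted on some computed cases of the class; for further cases it may hold less often.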